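The methyl member is `[CH2:7]=[N+:5]=[N-:6].C/[CH:4]=[CH:1]/C>>C[C@H:4]1[CH2:7][N:5]=[N:6][C@@H:1]1C`, and the nitro member is `[CH2:7]=[N+:5]=[N-:6].C/[CH:4]=[CH:1]/[N+](=O)[O-]>>C[C@@H:4]1[CH2:7][N:5]=[N:6][C@H:1]1[N+](=O)[O-]`. Each of the two reactions drawn here, read from left to right, is a 1,3-dipolar cycloaddition of a diazo compound to an alkene. Both members share one diazo compound, diazomethane, in which the methylene carbon C7 is bonded to N5, the nitrogen with the formal positive charge, and N5 to the terminal N6, which has the formal negative charge. Both alkenes carry a methyl group on C4 and have their two substituents trans across the double bond between C4 and C1. In both, two bonds form: C7-C4 and N6-C1. C7-N5 drops to a single bond, C4-C1 drops to a single bond, and no bond breaks. The one changed group stands directly on C1, an atom that gains a bond: a methyl group in the methyl member, a nitro group, attached through its nitrogen, in the nitro member. Each product is a pyrazoline, a five-membered ring of C7, N5, N6, C1 and C4 with a double bond between N5 and N6; it keeps the methyl group on C4 and the changed group on C1. One set of geometries, from the gas phase, serves both media; a barrier means, for both members, the height above the separated molecules; a gap is called only where it is larger than 1.0 kcal/mol; every barrier below is an electronic energy at B3LYP-D3(BJ)/def2-SVP. In the gas phase the barrier is 15.4 kcal/mol for the methyl member and 7.1 kcal/mol for the nitro member; between the two lies a gap of 8.3 kcal/mol, the nitro member being the lower. In a conductor-like polarizable continuum model of toluene the calculation gives 15.9 kcal/mol for the methyl member and 6.4 kcal/mol for the nitro member; the nitro member's is the lower by 9.5 kcal/mol. The change from the gas phase to the conductor-like model of toluene moves the methyl member's barrier by +0.5 kcal/mol and the nitro member's by -0.7 kcal/mol; the gap between the two, counted as the nitro member's barrier less the methyl member's, changes from -8.3 kcal/mol to -9.5 kcal/mol, by 1.2 kcal/mol. Among 121 counted pairs that 138 reactions of the class form, by size, the median move is 0.5 kcal/mol for a barrier and 0.3 kcal/mol for a gap, and eight gaps of ten move by 0.6 kcal/mol or less; among the 101 pairs with a called gap in the gas phase the order is the same in the conductor-like model of toluene for 100, the other way round for none and too close to call for 1; this pair is among those counted. Should a further pair of this class come up, what the gap is in the gas phase serves as the estimate in the conductor-like model of toluene, and 0.6 kcal/mol is what eight of ten keep within; a barrier by itself moves by 0.5 kcal/mol in the median, more than a gap (0.3 kcal/mol) but less than twice as far; what is counted is how the change of medium carries through a pair, not the error of the continuum model. This pair's own move of the gap, 1.2 kcal/mol, lies beyond the 0.6 kcal/mol of eight in ten; the order of the two holds, with the nitro member the lower in the gas phase as in the conductor-like model of toluene.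

How often such an estimate holds was counted on some computed cases of the class; for further cases it may hold less often.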